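`CO[C@@H:1]1[CH2:6][CH:5]=[N:2]1>>CO/[CH:1]=[N:2]/[CH:5]=[CH2:6]`

`Fc1ccc([C@@H:1]2[CH2:6][CH:5]=[N:2]2)cc1>>Fc1ccc(/[CH:1]=[N:2]/[CH:5]=[CH2:6])cc1`

As drawn, from left to right, either reaction is a four-electron ring opening of a 1-azetine.

The single change between the two structures is the group on C1: a methoxy group, bound through its oxygen, in the methoxy member, and a 4-fluorophenyl group, bound through the ring carbon para to the fluorine, in the 4-fluorophenyl member. Each reactant contains a four-membered ring of three carbons and one nitrogen. The ring runs through C1, N2, C5 and C6, with its double bond drawn between N2 and C5. C5 carries one hydrogen, C6 carries two, and C1 carries one hydrogen beside the group. The same bonds change in both members. C6-C1 breaks, no new bond forms, and the ring opens. C6-C5 rises to a double bond, N2-C1 rises to a double bond, and C5-N2 drops to a single bond. The group stands directly on C1, an atom of the bond that breaks, and it remains on that carbon in the product. Each product is an open chain running from C1 through N2 and C5 to C6, with the group at the C1 end and a methylene end at C6.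

At 1.0 kcal/mol or less a gap counts as too close to call; electronic energy and the level B3LYP-D3(BJ)/def2-SVP apply to every barrier here; the zero of both barriers is the reactant at its lowest located minimum; the energies in both media rest on the geometries optimised in the gas phase. The barriers in the gas phase are 21.6 kcal/mol for the methoxy member and 25.5 kcal/mol for the 4-fluorophenyl member: the methoxy member has the lower barrier, by 3.9 kcal/mol. In a conductor-like polarizable continuum model of acetonitrile one finds a barrier of 22.1 kcal/mol for the methoxy member and of 25.9 kcal/mol for the 4-fluorophenyl member: the two lie 3.8 kcal/mol apart, and the methoxy member has the lower barrier. The barriers move by +0.5 kcal/mol for the methoxy member and by +0.4 kcal/mol for the 4-fluorophenyl member between the gas phase and the conductor-like model of acetonitrile; the 4-fluorophenyl member's barrier less the methoxy member's makes a gap of +3.9 kcal/mol before the change and of +3.8 kcal/mol after, a move of 0.1 kcal/mol. For the 399 pairs counted in this class, which 336 reactions make up, the median size of a barrier's move is 0.4 kcal/mol, that of a gap's move 0.4 kcal/mol; 0.9 kcal/mol or less is the move of eight gaps in ten; where the gap is called in the gas phase, in 266 pairs, the order holds in the conductor-like model of acetonitrile in 248, turns in none and is too close to call in 18; the count takes in this pair too. When a further pair of the class is taken up, what the gap is in the gas phase serves as the estimate in the conductor-like model of acetonitrile, and eight of ten stay within 0.9 kcal/mol of that; the barriers themselves move no further in this class: 0.4 kcal/mol in the median against 0.4 kcal/mol; these numbers are on the change of medium alone, not on how true the continuum model is. This pair's gap moves by 0.1 kcal/mol, within the allowance of 0.9 kcal/mol; the order of the two holds, with the methoxy member the lower in the gas phase as in the conductor-like model of acetonitrile.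

How often such an estimate holds was counted on some computed cases of the class; for further cases it may hold less often.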